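In `c1cc([C:8]#[CH:5])ccn1.C[S:4][OH:9]>>C[S@:4](/[CH:5]=[CH:8]/c1ccncc1)=[O:9]`, the alkyne carbon C8 of `[CH:5]#[C:8]c1ccncc1` bears a pyridine ring, attached at the ring position opposite the nitrogen, and the terminal alkyne carbon C5 bears one hydrogen atom. In the partner `C[S:4][OH:9]`, S4 carries a methyl group and O9, and O9 carries H9. As drawn, from left to right, this step is a syn addition of a sulfenic acid to an alkyne over five centres, giving the vinyl sulfoxide. Two bonds form and one breaks: sulfur attaches to the terminal carbon in the new bond C5-S4, O9-H9 breaks, and the same hydrogen lands on the ring-bearing carbon in the new bond C8-H9. The triple bond C8-C5 becomes a double bond. In the product `C[S@@:4](=[O:9])/[CH:5]=[CH:8]/c1ccncc1`, S4 bears the methyl group, C5 and a doubly bonded O9. C5 now bears S4 beside its own hydrogen atom, C8 bears the former H9 beside the pyridine ring, and S4 and the pyridine ring stand trans across the new double bond. Barriers from the separated molecules, in electronic energy, in the gas phase, on geometries optimised at B3LYP-D3(BJ)/def2-SVP. From M06-2X/def2-TZVP to ωB97M-V/def2-TZVP this step's barrier goes from 13.7 kcal/mol to 13.1 kcal/mol: by -0.6 kcal/mol. The median move among 338 steps of its class computed alike is -0.6 kcal/mol; the middle eight tenths reach from -1.1 kcal/mol to -0.3 kcal/mol: this step lies inside that span. The barrier at ωB97M-V/def2-TZVP of a next step computed alike is estimated by its barrier at M06-2X/def2-TZVP with the class's median added, give or take 0.5 kcal/mol: no fewer than eight of ten counted steps lay within the allowance. By themselves this step's two barriers differ by 0.6 kcal/mol; after the median is added the sum, 13.1 kcal/mol, stands 0.0 kcal/mol away, within the allowance. This step belongs to the 338 steps counted.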